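In `C1C[N+:6]([O-:4])=[CH:7]C1.CO[C:2](C)=[CH2:5]>>CO[C@@:2]1(C)[C@H:7]2CCC[N:6]2[O:4][CH2:5]1`, C2 carries a methoxy group and a methyl group, whereas C5 is an unsubstituted methylene end. C7 bears one hydrogen and lies in the five-membered ring of the nitrone, doubly bonded to N6, which carries the formal positive charge and holds O4 with the formal negative charge. The step drawn here, read from left to right, is a 1,3-dipolar cycloaddition of a nitrone to an alkene. Two bonds form, C7-C2 and O4-C5, and C7-N6 and C2-C5 each drop to a single bond. The five reacting atoms close a new ring that shares the carbon-nitrogen bond with the ring already present. The saddle point is exo, with methyl as the reference group.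

The forecaster reasoned that donation should run from the alkene into the dipole through the methoxy group. It reasoned that C5 would be the nucleophilic end and would normally attach to C7. The drawn pairing was thought to be the electronically less comfortable one, and the forecaster judged that the fully substituted C2 would add to the barrier. The forecaster reasoned that trading two pi bonds for two sigma bonds and relieving the charge separation of the dipole would release energy. It thought that the new ring, its fusion and the quaternary carbon would take some of that back.

For what follows, energies are given in electronic energy at ωB97M-V/def2-TZVP//B3LYP-D3(BJ)/def2-SVP in the gas phase and a barrier is counted from the separated molecules, unless something else is named. The calculation gives a barrier that comes to 20.6 kcal/mol above the separated molecules, in electronic energy at ωB97M-V/def2-TZVP//B3LYP-D3(BJ)/def2-SVP in the gas phase. The blind forecast of 15.5 kcal/mol for the barrier in electronic energy above the separated molecules at ωB97M-V/def2-TZVP//B3LYP-D3(BJ)/def2-SVP in the gas phase lies 5.1 kcal/mol under the calculated value.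

The same saddle point can be quoted in other kinds of energy. The first correction yields a barrier that comes to 21.7 kcal/mol above the separated molecules, in electronic energy with zero-point energy at ωB97M-V/def2-TZVP//B3LYP-D3(BJ)/def2-SVP in the gas phase. The next term leads to a barrier that comes to 21.1 kcal/mol above the separated molecules, in enthalpy at ωB97M-V/def2-TZVP//B3LYP-D3(BJ)/def2-SVP in the gas phase. The quantity that enters the rate of a step is the full thermal difference between the transition state and the starting point of the count, at a stated temperature and standard state. Its plain harmonic form appears as a barrier that comes to 34.7 kcal/mol above the separated molecules, in free energy (harmonic, 1 atm) at ωB97M-V/def2-TZVP//B3LYP-D3(BJ)/def2-SVP in the gas phase. Grimme's treatment of the low modes yields a barrier that comes to 35.2 kcal/mol above the separated molecules, in free energy (low modes after Grimme, 1 atm) at ωB97M-V/def2-TZVP//B3LYP-D3(BJ)/def2-SVP in the gas phase. A change of standard state gives a barrier that comes to 32.8 kcal/mol above the separated molecules, in free energy (harmonic, 1 M) at ωB97M-V/def2-TZVP//B3LYP-D3(BJ)/def2-SVP in the gas phase, and both changes at once give a barrier that comes to 33.3 kcal/mol above the separated molecules, in free energy (low modes after Grimme, 1 M) at ωB97M-V/def2-TZVP//B3LYP-D3(BJ)/def2-SVP in the gas phase.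

All of these count from the separated molecules. The two partners also form a complex at the reactant end of the path, and from that minimum the step shows a barrier that comes to 22.1 kcal/mol above the complex of the two partners, in electronic energy at ωB97M-V/def2-TZVP//B3LYP-D3(BJ)/def2-SVP in the gas phase. The same starting point gives a barrier that comes to 24.2 kcal/mol above the complex of the two partners, in free energy (low modes after Grimme, 1 M) at ωB97M-V/def2-TZVP//B3LYP-D3(BJ)/def2-SVP in the gas phase.

The path closes with a reaction energy of -22.2 kcal/mol between the minima at the two ends of the path, in electronic energy at ωB97M-V/def2-TZVP//B3LYP-D3(BJ)/def2-SVP in the gas phase. The geometry method gives a reaction energy of -15.3 kcal/mol between the minima at the two ends of the path, in electronic energy at B3LYP-D3(BJ)/def2-SVP in the gas phase. The two sides show a reaction energy of -24.9 kcal/mol between the separate, relaxed molecules of the two sides, in electronic energy at ωB97M-V/def2-TZVP//B3LYP-D3(BJ)/def2-SVP in the gas phase. The blind forecast of -29.0 kcal/mol for the reaction energy in electronic energy between the separate, relaxed molecules of the two sides at ωB97M-V/def2-TZVP//B3LYP-D3(BJ)/def2-SVP in the gas phase lies 4.1 kcal/mol under the calculated value.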